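The forecaster thought at once of the two ends of the diazo group on seeing the step as drawn: `C[C:9](c1ccccc1)=[N+:3]=[N-:1].FC(F)(F)[C:7]#[CH:2]>>C[C@@:9]1(c2ccccc2)[N:3]=[N:1][CH:2]=[C:7]1C(F)(F)F`.

The step drawn here, read from left to right, is a 1,3-dipolar cycloaddition of a diazo compound to an alkyne.

Partner A is `C[C:9](=[N+:3]=[N-:1])c1ccccc1`, which bears N1, N3 and C9, and partner B is `[CH:2]#[C:7]C(F)(F)F`, which bears C2 and C7.

In partner A, C9 carries a methyl group and a phenyl group, and a double bond joins it to N3. In partner B, C7 carries the trifluoromethyl group and C2 carries a hydrogen. Two bonds form, C9-C7 and N1-C2, and C9-N3 drops to a single bond. The product has a five-membered ring of C9, N3, N1, C2 and C7, with a double bond between N3 and N1 and another between C2 and C7.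

The forecaster reasoned that the phenyl and methyl groups would make C9 the nucleophilic end of the dipole. It thought that the trifluoromethyl group would pull electron density out of the alkyne. The forecaster expected the main interaction to run from the filled orbital of the dipole to the empty orbital of the alkyne. It reasoned that the strongest overlap would lie at C9-C7. The forecaster also pictured the two substituted carbons meeting head on, which should keep C9 and C7 somewhat apart. It assumed that N1 would meet no such hindrance on its way to the unsubstituted C2. The forecaster concluded that the two forming bonds should be fairly alike and long, with C9-C7 the shorter of the pair.

For the barrier, the forecaster thought that this pairing of partners should be facile in itself. It argued that the head-on meeting of the substituted ends should add to the cost from the complex, as should the freedom of motion lost on assembling the cyclic arrangement. The forecaster concluded that the transition state would be central because the ring closure should be strongly exothermic and the forming bonds should stay long.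

The calculation locates a saddle point with a single imaginary frequency of 389i cm-1. In the optimised structure the substituted ends stand with C9-C7 measuring 2.33 Å at the transition state. The forecast of 2.30 Å for C9-C7 proved 0.03 Å too short, which counts as a hit. At the nitrogen end the structure has N1-C2 measuring 2.24 Å. The forecast of 2.45 Å for N1-C2 proved 0.21 Å too long. The guess that C9-C7 would be the shorter of the two forming bonds does not hold: N1-C2 is the shorter. At the close of the path the same pair of bonds comes to C9-C7 measuring 1.51 Å at the product end of the path and N1-C2 measuring 1.43 Å.

The cost of reaching this geometry is the question that now arises. Unless something else is named, an energy here is a free energy (low modes after Grimme, 1 M) at ωB97M-V/def2-TZVP on geometries from B3LYP-D3(BJ)/def2-SVP in the gas phase and a barrier is counted from the complex of the two partners. A first figure is a 5.8 kcal/mol barrier above the separated molecules, in electronic energy at B3LYP-D3(BJ)/def2-SVP in the gas phase. The barrier of main interest is a 16.7 kcal/mol barrier above the complex of the two partners, in free energy (low modes after Grimme, 1 M) at ωB97M-V/def2-TZVP//B3LYP-D3(BJ)/def2-SVP in the gas phase. The blind forecast of 17.0 kcal/mol for the barrier in free energy (low modes after Grimme, 1 M) above the complex of the two partners at ωB97M-V/def2-TZVP//B3LYP-D3(BJ)/def2-SVP in the gas phase proved 0.3 kcal/mol too high, which counts as a hit. Over the full step the calculation has a reaction energy of -47.1 kcal/mol between the minima at the two ends of the path, in free energy (low modes after Grimme, 1 M) at ωB97M-V/def2-TZVP//B3LYP-D3(BJ)/def2-SVP in the gas phase.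

Two further terms describe the saddle point itself. The electronic distortion energy of partner A at B3LYP-D3(BJ)/def2-SVP in the gas phase, 15.0 kcal/mol, is larger than that of partner B, 11.3 kcal/mol. Between the two deformed partners stands an electronic interaction energy of -20.6 kcal/mol between the two distorted partners at the transition state at B3LYP-D3(BJ)/def2-SVP in the gas phase.

Bonding and charge at the saddle point remain to be examined. Bond orders are Wiberg bond orders in the IAO basis and charges are IAO charges, at B3LYP-D3(BJ)/def2-SVP. In the frontier orbitals, the gap from the HOMO of partner A to the LUMO of partner B at B3LYP-D3(BJ)/def2-SVP, 5.1 eV, is smaller than the gap from the HOMO of partner B to the LUMO of partner A at B3LYP-D3(BJ)/def2-SVP, 7.4 eV. On the charges, partner A has given up 0.17 e of charge at the transition state, and partner B has taken up 0.17 e of charge at the transition state.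

Among the new contacts the optimised structure has a bond order of 0.25 for C9-C7 at the transition state and a bond order of 0.28 for N1-C2. Within the partners, the bonds of the reacting atoms include a bond order of 1.27 for C9-N3, a bond order of 2.54 for C7-C2 and a bond order of 2.28 for N3-N1. Along the path C9-C7 and N1-C2 change together, and along the path the bonds change in one stage. The saddle point carries a synchronicity of 0.99 at the transition state.

How far along the path it lies is the last question. C9-C7 has covered 26% of the way to its product bond order at the transition state, and N1-C2 has covered 25% of the way to its product bond order. On average the two forming bonds stand at 25% of their change in bond order. The blind forecast that the transition state would be central does not hold: this is an early transition state.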